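The bonds to make in `Br[c:6]1o[cH:7][cH:3][cH:8]1.FC(F)C[CH:1]=[O:4]>>FC(F)C[C@@H:1]1[C@@:6]2(Br)O[C@H:7]([CH:3]=[CH:8]2)[O:4]1` are C6-C1 and C7-O4, and no bond breaks outright. C1-O4 drops to a single bond. C6-C8 drops to a single bond, C3-C7 drops to a single bond, and C8-C3 rises to a double bond. As drawn, from left to right, this step is a hetero-Diels-Alder reaction of a diene with a heterodienophile.

Now read the ring. The ring oxygen links C6 and C7, and these two carbons are the ones that take up the aldehyde. C6 carries the bromine and gains a bond to C1, the aldehyde carbon. C7 carries a hydrogen and gains a bond to O4, the aldehyde oxygen. The chain with its two fluorines stays on C1. In the product, C6 has four single bonds: to bromine, the ring oxygen, C8 and C1. The ring oxygen now stands as a bridge between C6 and C7, and the one double bond left joins C3 and C8.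

The saddle point and the minima on both sides were optimised at B3LYP-D3(BJ)/def2-SVP, and every other level here is a single point on those geometries. At the saddle point the reacting atoms form a ring of six atoms, and its shape is endo. What is open can be put as questions. How high is the barrier at each level? On which side of zero does the reaction energy fall? How far does each barrier stand from the one at the geometry's own level?

The setting, unless another is named: electronic energy, B3LYP-D3(BJ)/def2-SVP, the gas phase, with a barrier measured from the separated molecules. For this step the calculation gives a barrier that comes to 20.1 kcal/mol in electronic energy above the separated molecules at B3LYP-D3(BJ)/def2-SVP in the gas phase. Keeping these structures and swapping the basis set, the step shows a barrier that comes to 18.8 kcal/mol in electronic energy above the separated molecules at B3LYP-D3(BJ)/6-31G(d)//B3LYP-D3(BJ)/def2-SVP in the gas phase. Another basis set brings a barrier that comes to 24.6 kcal/mol in electronic energy above the separated molecules at B3LYP-D3(BJ)/def2-TZVP//B3LYP-D3(BJ)/def2-SVP in the gas phase. Then the density functional is swapped on that same basis set, and the structures yield a barrier that comes to 20.5 kcal/mol in electronic energy above the separated molecules at PBE0-D3(BJ)/def2-TZVP//B3LYP-D3(BJ)/def2-SVP in the gas phase.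

Now the two ends of the step, in the same order of levels. The computed balance opens with a 1.6 kcal/mol reaction energy in electronic energy between the separate, relaxed molecules of the two sides at B3LYP-D3(BJ)/def2-SVP in the gas phase. The first swap of basis set shows a -0.9 kcal/mol reaction energy in electronic energy between the separate, relaxed molecules of the two sides at B3LYP-D3(BJ)/6-31G(d)//B3LYP-D3(BJ)/def2-SVP in the gas phase. The second shows a 5.7 kcal/mol reaction energy in electronic energy between the separate, relaxed molecules of the two sides at B3LYP-D3(BJ)/def2-TZVP//B3LYP-D3(BJ)/def2-SVP in the gas phase. The swap of density functional shows a -3.2 kcal/mol reaction energy in electronic energy between the separate, relaxed molecules of the two sides at PBE0-D3(BJ)/def2-TZVP//B3LYP-D3(BJ)/def2-SVP in the gas phase.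

That leaves the distance of each barrier from the geometry's own level. Taking the basis sets in turn, going from B3LYP-D3(BJ)/def2-SVP to B3LYP-D3(BJ)/6-31G(d)//B3LYP-D3(BJ)/def2-SVP, in electronic energy in the gas phase, lowers the barrier, counted from the separated molecules, by 1.3 kcal/mol. Next, going from B3LYP-D3(BJ)/def2-SVP to B3LYP-D3(BJ)/def2-TZVP//B3LYP-D3(BJ)/def2-SVP, in electronic energy in the gas phase, raises the barrier, counted from the separated molecules, by 4.5 kcal/mol. For the swap of density functional, going from B3LYP-D3(BJ)/def2-SVP to PBE0-D3(BJ)/def2-TZVP//B3LYP-D3(BJ)/def2-SVP, in electronic energy in the gas phase, moves the barrier, counted from the separated molecules, by 0.4 kcal/mol: the two values count as about the same.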